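`C/[N:5]=[C:2](\C)[C:4](O)=[CH2:9]`

Four atoms make up the ring in which the bonds change: N5, C2, C4 and C9. In the reactant they stand in an open chain, with a double bond between N5 and C2 and a double bond between C4 and C9. In the product the chain is closed to a four-membered ring. C9-N5 forms. C4-C9 drops to a single bond, C4-C2 rises to a double bond, and C2-N5 drops to a single bond. Written out for the hydroxy member, the step is `C/[N:5]=[C:2](\C)[C:4](O)=[CH2:9]>>C[N:5]1[CH2:9][C:4](O)=[C:2]1C`.

The two members differ in the group on C4 alone. One carries a hydroxy group there, `[CH2:9]=[C:4](O)/[C:2](C)=[N:5]/C`; the other carries a hydrogen, `[CH2:9]=[CH:4]/[C:2](C)=[N:5]/C`. C4 takes no part in the new bond, but both of its bonds within the ring change their order, and its neighbour C9 is the carbon that bonds to N5. What does the hydroxy group do to the barrier? What does it do to C9 at the saddle point, and to where the step comes out in energy?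

Before any energy, the convention: barriers are counted from the reactant as the data set optimised it on its own; unless something else is named they are given in electronic energy, in the gas phase, at B3LYP-D3/TZVP. The energies are the RGD1 data set's own, at B3LYP-D3/TZVP; the set assigned each saddle point to its reaction with a trained classifier and reports no path followed from any of them at a DFT level; bond orders and charges are ours, at B3LYP-D3(BJ)/def2-SVP on the data set's geometries. According to the calculation, from the hydrogen member to the hydroxy member the barrier in electronic energy at B3LYP-D3/TZVP in the gas phase (above the reactant as the data set optimised it on its own) goes up by 2.0 kcal/mol, from 47.2 kcal/mol to 49.2 kcal/mol.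

Now the two saddle points, side by side. For what follows, bond orders are Wiberg bond orders in the IAO basis and charges are IAO charges, at B3LYP-D3(BJ)/def2-SVP on the data set's geometries. The new bond is C9-N5, and here the two members are about the same in the C9-N5 distance and the charge on N5, all at the transition state. On the position of the saddle point between the two sides, the transition state is central in both members. The carbon next to the changed group is C9, and on that atom the charge on C9 at the transition state of the hydroxy member, -0.21 e, is more negative than that at the transition state of the hydrogen member, -0.14 e. For the product side, the reaction energy in electronic energy at B3LYP-D3/TZVP in the gas phase (between the molecules of the two sides, each as the data set optimised it on its own) for the hydrogen member, 19.5 kcal/mol, is lower than that for the hydroxy member, 21.4 kcal/mol.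

Does the charge on C9 go along with the barrier in this pair?

In this pair the lower barrier in electronic energy at B3LYP-D3/TZVP in the gas phase goes with the less negative charge on C9 at the transition state.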